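`C[c:9]1[n:2][c:7](N)[c:4](N)[nH:1]1`

C7-C9 and N1-C9 are the bonds to ask about in `C[c:9]1[n:2][c:7](N)[c:4](N)[nH:1]1>>[H]/[N:1]=[C:4](\N)[C:7]1(N)[N:2]=[C:9]1C`: what does this step make, and what does it break? In this step a carbon-carbon bond forms, an aromatic carbon-nitrogen bond breaks, two aromatic carbon-nitrogen bonds become double bonds, an aromatic carbon-carbon bond becomes a single bond and an aromatic carbon-nitrogen bond becomes a single bond; the steps of its class, steps that start from one molecule, taken from two public data sets and computed anew, all share this pattern of bonds between the same elements. Of a structure only the changing bonds, and which of them have an atom in common, decide on membership; 9 non-hydrogen atoms is the largest member's size. The reactant is an imidazole, a five-membered ring of three carbons and two nitrogens. In this ring C9 stands between the two nitrogens, N1 and N2, and carries a methyl group. N1 carries a hydrogen, and N2 carries no substituent. C7 is bonded to N2, C4 is bonded to N1, and these two neighbouring carbons carry one amino group each. C7 and C9 are both bonded to N2, and this nitrogen is the atom that the new bond spans. C7-C9 forms between these two ring carbons. N1-C9 breaks, and the imidazole ring opens there. C4-C7 drops to a single bond, and C7-N2 drops to a single bond as well. N1-C4 rises to a double bond, and C9-N2 rises to a double bond. The product is an azirine, a three-membered ring of two carbons and one nitrogen. In it C7 bears four single bonds, to N2, C9, C4 and its amino group. C9 bears the methyl group and the double bond to N2. Outside the ring, C4 bears its amino group and the double bond to N1, and N1 bears its hydrogen. One level throughout, B3LYP-D3(BJ)/def2-SVP, geometries and harmonic frequencies included; 298.15 K, an ideal gas at 1 atm; in this class one molecule passes through the saddle point; each barrier is taken from the minimum at the reactant end of the path. Zero-point energy, thermal enthalpy and entropy all change on the way up; the first two changes, and minus the temperature times the third, make the electronic barrier a free energy of activation. In free energy the barrier of this step reads 85.7 kcal/mol, in electronic energy 89.6 kcal/mol: they differ by the correction, -3.9 kcal/mol. By itself the entropy term is -0.6 kcal/mol: on one molecule's way to the saddle point, translation and nearly all rotation stay as they were. The class is counted over 51 steps: their median correction is -4.2 kcal/mol, and four in five of them fall between -5.1 kcal/mol and -3.2 kcal/mol; the step told here lies inside that range. A margin of 1.0 kcal/mol around the electronic barrier less 4.2 kcal/mol took in at least four in five of these steps: keep it for a further step. Here: 85.4 kcal/mol with the median correction, 85.7 kcal/mol by the calculation: 0.3 kcal/mol apart, inside the margin.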